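How do I read this step from its structures, and what correction belongs to its reaction energy?

Start with the drawing, `N#CC[C:5]#[N+:9][S-:1].N#CC[N:2]=[CH2:8]>>N#CC[C:5]1=[N:9][S:1][CH2:8][N:2]1CC#N`: a cyanomethyl group sits on C5, a second cyanomethyl group sits on N2, C8 carries two hydrogens and S1 carries no group at all.

As drawn, from left to right, this step is a 1,3-dipolar cycloaddition of a nitrile sulfide to an imine.

The left side holds two separate molecules. One of them, the nitrile sulfide `N#CC[C:5]#[N+:9][S-:1]`, has a chain running from C5 through N9 to S1, with a positive formal charge on N9 and a negative formal charge on S1. Its two ends, C5 and S1, are the atoms that take up new partners. The other, the imine `[CH2:8]=[N:2]CC#N`, offers N2 and C8, the two atoms of its double bond. The right side holds one molecule, `N#CC[C:5]1=[N:9][S:1][CH2:8][N:2]1CC#N`, a five-membered ring made of C5, N9, S1, C8 and N2, and it carries no formal charge. No pair of atoms bonded on the left comes apart entirely; what is gone is multiple-bond character. N2-C8 drops to a single bond. C5-N9 is drawn triple on the left and double on the right. Two bonds are new on the product side. C5-N2 forms between the carbon end of the nitrile sulfide and the nitrogen of the imine. S1-C8 forms between the sulfur end and the methylene carbon.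

The level is B3LYP-D3(BJ)/def2-SVP in the gas phase, for geometries and harmonic frequencies too; the class is one in which two molecules become one; each reaction energy is the difference between the separate, relaxed molecules of the two sides: what the product side has, less what the reactant side has; each species counts as an ideal gas at 1 atm, 298.15 K.

The correction of this step is +17.9 kcal/mol: its reaction energy is -50.3 kcal/mol in electronic energy and -32.4 kcal/mol in free energy.

Two molecules end as one, so free motion has turned into vibration: the entropy term alone comes to +14.9 kcal/mol; the rest of the correction, +3.0 kcal/mol, is zero-point energy and thermal enthalpy.

Across all classes, over 22,021 computed steps in which two molecules become one (none larger than 28 non-hydrogen atoms), +18.1 kcal/mol is the median correction, and from +16.1 kcal/mol to +19.7 kcal/mol lie four in five; without a class to go by, the estimate is the electronic reaction energy plus 18.1 kcal/mol, give or take 2.0 kcal/mol. The margin is too narrow for some kinds of joining, though, whose correction is only about 15 kcal/mol.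

In this one class 69 steps are counted: median correction +17.5 kcal/mol, four fifths of them between +15.9 kcal/mol and +18.8 kcal/mol; this step's own correction lies inside that range.

For a further step of the class: add 17.5 kcal/mol to its electronic reaction energy to obtain the one in free energy; margin 1.6 kcal/mol, as far as that range reaches from the median; neither margin says how accurate a reaction energy is at this level: each measures the spread of the correction.

For this step the count of molecules alone leads to -32.2 kcal/mol, the calculation to -32.4 kcal/mol: a gap of 0.2 kcal/mol, inside the count's margin of 2.0 kcal/mol.

With the class's median instead, -50.3 kcal/mol plus 17.5 kcal/mol makes -32.8 kcal/mol, 0.4 kcal/mol away from the computed -32.4 kcal/mol, inside the class's margin of 1.6 kcal/mol; on this step the rule by the count of molecules is the closer of the two.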